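`[cH:1]1c(ccn[c:10]1-[c:5]1[c:11](-[c:3]2[c:4]([CH3:9])ccc[cH:2]2)[s:6]c(CCC)[n:8]1)N`

How high is the barrier for swinging the benzene ring of this molecule about C11-C3? Before any energy, look at the drawing: `[cH:1]1c(ccn[c:10]1-[c:5]1[c:11](-[c:3]2[c:4]([CH3:9])ccc[cH:2]2)[s:6]c(CCC)[n:8]1)N`

The central ring is a thiazole, with S6, C11, C5 and N8 among its atoms and a propyl chain on the carbon between S6 and N8. C11 carries a benzene ring through C11-C3, and C5 carries a pyridine ring through C5-C10. In that pyridine, the ring nitrogen stands on one side of C10 and C1 on the other, with an amino group on the carbon just beyond C1.

The origin of the structures and energies is OrbMol v2, a neural network potential.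

The moving part is C11-C3, with the thiazole on one end and the benzene ring on the other.

No bond forms or breaks: this is the passage of two linked aromatic rings through one plane.

Start with what sits around that bond. Of the four atoms beside the axis, C4 bears a methyl group, C2 bears a hydrogen, C5 bears an aryl ring and S6 is bare.

The drawing leaves several questions open. Which atoms meet when the rings go through the plane? Going through the plane brings C5 past C2 and S6 past C4. How tight do those meetings get? Keep the labels in mind here: C10 is the pyridine carbon joined to C5, H2 sits on C2, and H9 belongs to the methyl carbon on C4. Where C5 passes C2, C10···H2 closes to 2.23 Å at the saddle point; where S6 passes C4, S6···H9 closes to 2.65 Å at the saddle point.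

Does the pyridine ring stay still while this happens? The group joined through C5-C10 turns as well.

How far do the rings actually turn along the way? The angle between the two ring planes is about 85° in the first minimum, 3° at the saddle and about 65° in the second minimum. At the transition state the torsion angle C5-C11-C3-C4 comes to 177°.

Does the frame at C11 open up to make room? At the saddle point the angle C5-C11-C3 comes to 130°; it is 132° in the first minimum and 128° in the second minimum. And does the turning bond itself stretch? C11-C3 is 1.48 Å in the first minimum, 1.49 Å at the saddle and 1.48 Å in the second minimum.

Now to the energies, and to the question we began with.

Barriers count from the first minimum, as gas-phase electronic energy.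

The path climbs to a saddle point 10.6 kcal/mol above the start.

The path began from one starting conformer.

The step ends 3.6 kcal/mol above its start, which leaves 7.0 kcal/mol for the reverse step.

The potential aims to copy ωB97M-V with def2-TZVPD.

Every number above belongs to one route through the plane.

The passage with C5 facing C4 was not computed.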